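The step is drawn as `c1c(-c2c3c([cH:9][c:6](C(NC)=O)s3)c(n(c2)C)=O)cc(OC)c(c1)OC.[CH3:2]>>O(C)c1cc(ccc1OC)-c1c2c([C@H:9]([CH3:2])[C:6](S2)C(=O)NC)c(n(C)c1)=O`. The substrate joins a five-membered ring holding sulfur to a six-membered ring holding a ring nitrogen with a methyl group, a ring carbonyl and a dimethoxyphenyl group.

Which groups flank the reacting atoms? C6 carries the methylamide group and is bonded to the ring sulfur. C9 carries one hydrogen and is bonded to C6 and to a fusion carbon, which in turn is bonded to the ring carbonyl carbon. C2 is the carbon of the methyl radical.

What happens here is an addition of a small carbon radical to a carbon of a five-membered aromatic ring.

Which bonds change? One bond forms, C9-C2, and none breaks as drawn. C6-C9 drops to a single bond. In the product, C9 carries the hydrogen and the new methyl group, while C6 carries the amide group and the unpaired electron.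

How far apart are C9 and C2 at the saddle point, and how long is the ring bond there? The computed saddle point has C9-C2 of length 2.25 Å at the saddle and C6-C9 at 1.38 Å in the transition state.

What does that ring bond measure on the two sides? The optimised structures have C6-C9 at 1.36 Å at the reactant end of the path and C6-C9 at 1.50 Å in the path's last minimum. The product also has C9-C2 of length 1.54 Å at the path's product end.

How high is the barrier to this saddle point? For the energies, barriers start from the isolated molecules, as gas-phase free energy (1 atm, 298 K, low modes after Grimme). The structures and energies are those of OrbMol v2 (a neural network potential). The computation shows a 16.4 kcal/mol barrier. The path started from one initial conformer.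

And where do the product and the reactants stand relative to each other? The two sides differ by a reaction energy that comes to -11.3 kcal/mol between the isolated, relaxed molecules of the two sides. The potential was trained to match ωB97M-V/def2-TZVPD. The energy of the separated reactants was raised by four tenths of a kcal/mol, to agree with DFT on like steps.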